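`Cl[C:6]([CH:7]=[C:5]=[O:2])=[O:1].C1COC([CH:8]=[O:9])O1>>Cl[C:6]1=[CH:7][C:5](=[O:2])[O:9][C@@H:8](C2OCCO2)[O:1]1`

`C[C:6](=[O:1])[CH:7]=[C:5]=[O:2].C1COC([CH:8]=[O:9])O1>>C[C:6]1=[CH:7][C:5](=[O:2])[O:9][C@@H:8](C2OCCO2)[O:1]1`

One class holds both reactions shown: taken from left to right as drawn, either one is a [4+2] cycloaddition of an alpha-oxoketene with a carbonyl compound to a 1,3-dioxin-4-one.

The chloro member and the methyl member share one aldehyde on the left-hand side, `[O:9]=[CH:8]C1OCCO1`, in which C8 is doubly bonded to O9 and carries a hydrogen and a five-membered dioxolane ring. Its partner is `[O:2]=[C:5]=[CH:7][C:6](=[O:1])Cl` in the chloro member and `C[C:6](=[O:1])[CH:7]=[C:5]=[O:2]` in the methyl member: a chain O1, C6, C7, C5, O2 with C6 doubly bonded to O1, C7 doubly bonded to C5, and C5 doubly bonded to O2. The right-hand side is the one molecule `[O:2]=[C:5]1[CH:7]=[C:6](Cl)[O:1][C@H:8](C2OCCO2)[O:9]1` in the chloro member and `C[C:6]1=[CH:7][C:5](=[O:2])[O:9][C@@H:8](C2OCCO2)[O:1]1` in the methyl member. Each contains a six-membered ring of O1, C6, C7, C5, O9 and C8, with O2 outside the ring on C5. Two bonds stand on the right-hand side that are absent on the left: O1-C8 and C5-O9. No bond is gone outright. O1-C6 drops to a single bond, C7-C5 drops to a single bond, C8-O9 drops to a single bond, and C6-C7 rises to a double bond. The one changed group sits on C6 on both sides: chlorine in the chloro member, a methyl group in the methyl member. C6 is itself an atom whose bonds change, and it stands next to O1, where the new O1-C8 bond closes the ring.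

Which member has the lower, that is the more negative, reaction energy is said only for differences above 1.0 kcal/mol; at neither level is a structure relaxed again: reactants and products stand as optimised at B3LYP-D3(BJ)/def2-SVP; only the level changes; the reaction energies stay electronic and in the gas phase; both reaction energies are defined alike: the difference between the separate, relaxed molecules of the two sides, with the left-hand side subtracted. At M06-2X/def2-TZVP the chloro member shows a reaction energy of -27.7 kcal/mol, the methyl member one of -38.1 kcal/mol; the methyl member's reaction energy is the lower of the two, by 10.4 kcal/mol. At ωB97M-V/def2-TZVP the reaction energy of the chloro member is -25.4 kcal/mol and that of the methyl member -36.0 kcal/mol; the difference comes to 10.6 kcal/mol, and the lower value belongs to the methyl member. Subtracting the chloro member's reaction energy from the methyl member's gives the energy of a formal exchange: the methyl member's reaction forwards, the chloro member's backwards. From M06-2X/def2-TZVP to ωB97M-V/def2-TZVP, +2.3 kcal/mol is the shift of the chloro member's reaction energy and +2.1 kcal/mol that of the methyl member's: the difference goes from -10.4 kcal/mol to -10.6 kcal/mol, a change of 0.2 kcal/mol. Within the class (824 counted pairs from 468 reactions), this change of level shifts a reaction energy by 1.9 kcal/mol and the difference within a pair by 0.3 kcal/mol, median sizes; in eight pairs out of ten the difference changes by at most 0.5 kcal/mol; a lower member can be named at M06-2X/def2-TZVP in 567 pairs: at ωB97M-V/def2-TZVP the same member is lower in 527, the other in none, and the call is too close in 40; this pair is part of that count. Given a further pair from this class, no correction is applied: the difference at M06-2X/def2-TZVP is taken over at ωB97M-V/def2-TZVP, and eight times out of ten that misses by 0.5 kcal/mol or less; the ranking is kept in 527 of 567 ranked pairs; single reaction energies are shifted at least twice as much, 1.9 kcal/mol against 0.3 kcal/mol in the median; the accuracy of either level is not what these counts test. For this pair the rule is off by 0.2 kcal/mol, a miss within the 0.5 kcal/mol that covers eight pairs in ten; the ranking is the same both times: the methyl member lies lower at M06-2X/def2-TZVP and at ωB97M-V/def2-TZVP.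

How often such an estimate holds was counted on some computed cases of the class; for further cases it may hold less often.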